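I start with what is drawn: `CO[C:1]([C@H:6](C)[CH2:9][CH:2]=[CH2:7])=[CH2:3]>>CO/[C:1](=[CH:6]/C)[CH2:3][CH2:7][CH:2]=[CH2:9]`. C1 carries a methoxy group and is double-bonded to the methylene end C3. C6 stands next to C1 and carries a methyl group. C6 is also joined to C9, and C9 to C2. C2 is double-bonded to the methylene end C7.

As drawn, from left to right, this step is a Cope rearrangement.

Now I commit to the bonds. C7-C3 forms. C9-C6 breaks. C2-C9 rises to a double bond, and C6-C1 rises to a double bond. C7-C2 drops to a single bond, and C1-C3 drops to a single bond. The reacting atoms make a ring of six atoms at the transition state, and its shape is a boat, roughly as in the boat form of cyclohexane.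

Next I set a blind forecast beside the structures. The forecaster reasoned that a boat would cost more than a chair. It thought that eclipsing along the forming and breaking bonds would penalise the boat. It argued that the two allylic fragments would repel each other face to face. It expected donation from the methoxy group into the breaking C9-C6 bond to lower the barrier somewhat, but that premise is mistaken, since the methoxy group stands on C1 and donates into the C1-C3 double bond instead. The forecaster judged that the new C6-C1 double bond would be trisubstituted and would gain from the oxygen lone pair. It expected relief of the branching at C6 to help as well. It concluded that the step should be clearly exothermic.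

Now I need numbers. The level is ωB97M-V/def2-TZVP//B3LYP-D3(BJ)/def2-SVP in the gas phase, the energies are given in electronic energy and a barrier is counted from the reactant at its lowest located minimum, unless something else is named. The calculation gives a barrier that comes to 47.6 kcal/mol above the reactant at its lowest located minimum, in electronic energy at ωB97M-V/def2-TZVP//B3LYP-D3(BJ)/def2-SVP in the gas phase. As to that climb, the blind forecast of 36.0 kcal/mol for the barrier in electronic energy above the reactant at its lowest located minimum at ωB97M-V/def2-TZVP//B3LYP-D3(BJ)/def2-SVP in the gas phase came out 11.6 kcal/mol too low.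

The start of the count comes next. I move the zero to the minimum at the reactant end of the path, where I find a barrier that comes to 46.4 kcal/mol above the minimum at the reactant end of the path, in electronic energy at ωB97M-V/def2-TZVP//B3LYP-D3(BJ)/def2-SVP in the gas phase.

What about the level of theory? The barrier in electronic energy above the reactant at its lowest located minimum in the gas phase, always with the saddle point and the minima on both sides as optimised at B3LYP-D3(BJ)/def2-SVP, comes to 41.0 kcal/mol at B3LYP-D3(BJ)/def2-SVP, 43.2 kcal/mol at PBE0-D3(BJ)/def2-SVP, 42.2 kcal/mol at PBE0-D3(BJ)/def2-TZVP, 47.5 kcal/mol at ωB97X-D/6-311+G(d,p) and 47.6 kcal/mol at ωB97M-V/def2-TZVP. I take the shifts one by one. In electronic energy in the gas phase, the change from B3LYP-D3(BJ)/def2-SVP to PBE0-D3(BJ)/def2-SVP//B3LYP-D3(BJ)/def2-SVP raises the barrier, counted from the reactant at its lowest located minimum, by 2.2 kcal/mol. Next, in electronic energy in the gas phase, the change from B3LYP-D3(BJ)/def2-SVP to PBE0-D3(BJ)/def2-TZVP//B3LYP-D3(BJ)/def2-SVP raises the barrier, counted from the reactant at its lowest located minimum, by 1.2 kcal/mol. Then, in electronic energy in the gas phase, the change from B3LYP-D3(BJ)/def2-SVP to ωB97X-D/6-311+G(d,p)//B3LYP-D3(BJ)/def2-SVP raises the barrier, counted from the reactant at its lowest located minimum, by 6.5 kcal/mol.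

Now I go to where the step leads. The path has a 6.2 kcal/mol reaction energy between the minima at the two ends of the path, in electronic energy at ωB97M-V/def2-TZVP//B3LYP-D3(BJ)/def2-SVP in the gas phase. I also note a 5.1 kcal/mol reaction energy between the minima at the two ends of the path, in electronic energy at B3LYP-D3(BJ)/def2-SVP in the gas phase. The step shows a 1.7 kcal/mol reaction energy between the reactant and the product, each at its lowest located minimum, in electronic energy at ωB97M-V/def2-TZVP//B3LYP-D3(BJ)/def2-SVP in the gas phase. The blind forecast of -7.0 kcal/mol for the reaction energy in electronic energy between the reactant and the product, each at its lowest located minimum at ωB97M-V/def2-TZVP//B3LYP-D3(BJ)/def2-SVP in the gas phase came out 8.7 kcal/mol too low.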